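Start with the drawing, and with what sits at each reacting atom: `C/[N+:10]([CH2-:9])=[CH:6]/[C:2](C)=[O:4].Cl[C:5]#[CH:8]>>C[N:10]1[CH2:9][CH:8]=[C:5](Cl)[C@@H:6]1[C:2](C)=[O:4]`. The step drawn here, read from left to right, is a 1,3-dipolar cycloaddition of an azomethine ylide to an alkyne. The ylide has its formal plus charge on N10, which carries a methyl group, a single bond to the methylene end C9 with the formal minus charge, and a double bond to C6. C6 bears one hydrogen and an acetyl group, whose carbonyl carbon C2 is double-bonded to O4 and carries a methyl group of its own. The alkyne is chloroacetylene: C5 bears the chlorine, C8 bears the hydrogen, and a triple bond joins them. Two new bonds are drawn: C6-C5 forms, and C9-C8 forms. They close a five-membered ring of N10, C9, C8, C5 and C6. In that ring C5-C8 is a double bond, N10 is neutral with three single bonds, and C6 is a stereocentre bearing the acetyl group. Barriers from the separated molecules, in electronic energy, in the gas phase, on geometries optimised at B3LYP-D3(BJ)/def2-SVP. -8.1 kcal/mol: by so much this step's barrier moves from B3LYP/def2-SVP, 10.1 kcal/mol, to B3LYP-D3(BJ)/def2-SVP, 2.0 kcal/mol. In its class, 209 steps computed alike, the same change comes to -8.3 kcal/mol in the median and to between -10.0 kcal/mol and -6.9 kcal/mol in eight of ten: this step lies inside that span. For a next step of this class computed alike, add the class's median to its barrier at B3LYP/def2-SVP and allow 1.7 kcal/mol either way for the barrier at B3LYP-D3(BJ)/def2-SVP: it held in eight of ten or more of these steps. If nothing is added, this step's barrier at B3LYP/def2-SVP is 8.1 kcal/mol off the one at B3LYP-D3(BJ)/def2-SVP; the median puts the sum at 1.8 kcal/mol, a distance of 0.2 kcal/mol: within the allowance. This step is one of the 209 steps counted.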